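`COC[N:3]=[N+:5]=[N-:8].C[C:6](C)=[CH:9]CC#N`

Swap one group on one carbon: a cyanomethyl group on C9 in one alkene, `C[C:6](C)=[CH:9]CC#N`, and an ethyl group on C9 in the other, `CC[CH:9]=[C:6](C)C`. Everything else stays put. C6 carries its two methyl groups in both alkenes, and the partner in both reactions is the azide `COC[N:3]=[N+:5]=[N-:8]`, with its methoxymethyl group on N3. Drawn out with labels, the cyanomethyl case reads `COC[N:3]=[N+:5]=[N-:8].C[C:6](C)=[CH:9]CC#N>>COC[N:3]1[N:5]=[N:8][C@H:9](CC#N)[C:6]1(C)C`. The ethyl case runs the same way, atom for atom.

Two bonds form, N3-C6 and N8-C9, and they close a ring of five atoms: N3, N5, N8, C9 and C6. The swapped group sits right on C9, an atom that gains a bond, and one atom away from C6, the other alkene carbon that gains one.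

I have three questions. What does the swap do to the barrier? What happens at the transition state, at N8-C9 and at N3-C6? Where does the step end in each case?

Take the barrier. Here the level is ωB97M-V/def2-TZVP//B3LYP-D3(BJ)/def2-SVP in the gas phase, energies are told in electronic energy and a barrier is measured from the separated molecules, save where something else is named. Put the two alkenes next to each other and going from the cyanomethyl member to the ethyl member raises the barrier in electronic energy above the separated molecules at ωB97M-V/def2-TZVP//B3LYP-D3(BJ)/def2-SVP in the gas phase by 1.3 kcal/mol, from 19.2 kcal/mol to 20.5 kcal/mol.

Now the transition state of each member, where the reacting atoms form a ring of five. Bond orders are Wiberg bond orders in the IAO basis, at B3LYP-D3(BJ)/def2-SVP. The bond to look at next is N8-C9, at the carbon that carries the swapped group. Then comes N3-C6, at its neighbour. How far has each one got in the cyanomethyl member and in the ethyl member, and how evenly do the two share the change? The two members are about the same in the mean share of their change in bond order that the two forming bonds have made, the share of its change in bond order that N3-C6 has made, the share of its change in bond order that N8-C9 has made and the synchronicity, all at the transition state. As for the place of the saddle point along the path, the transition state is early in both members.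

On the way to the product, C6-C9 drops to a single bond and N3-N5 drops to a single bond. The products are `COC[N:3]1[N:5]=[N:8][C@H:9](CC#N)[C:6]1(C)C` for the cyanomethyl member and `CC[C@H:9]1[N:8]=[N:5][N:3](COC)[C:6]1(C)C` for the ethyl member, each with the swapped group still on C9. Where does that leave each reaction? The reaction energy in electronic energy between the separate, relaxed molecules of the two sides at ωB97M-V/def2-TZVP//B3LYP-D3(BJ)/def2-SVP in the gas phase for the cyanomethyl member, -33.8 kcal/mol, and that for the ethyl member, -34.2 kcal/mol, are about the same.

The two members can also be set side by side on the energies of the method behind the geometries: the barrier in electronic energy above the separated molecules at B3LYP-D3(BJ)/def2-SVP in the gas phase for the ethyl member, 13.3 kcal/mol, is higher than that for the cyanomethyl member, 12.0 kcal/mol.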